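On the board we have `C/[C:10](N)=[CH:12]/C[CH:11]=[O:6]>>C[C@:10]1(N)[O:6][C@H:11]2C[C@H:12]21`, which we call the first reaction, and `[H]/[N:3]=[C:13](/C=O)[NH:9][CH3:1]>>[O-]C=[C:13]([NH2:3])[NH:9][CH2+:1]`, which we call the second reaction. Each is written with one structure on either side of the arrow, and we will walk through them in that order, atom by atom, with the labels in front of us.

We begin with the left side of the first reaction. It is an open chain of five carbons. Reading along it, we meet a methyl group, then C10, which carries an amino group, then a double bond to C12, then a methylene carbon, and then C11, the carbon of an aldehyde group whose oxygen is O6. So one molecule holds two double bonds, one between two carbons and one between carbon and oxygen, and a methylene carbon keeps them apart. Now the right side. Two bonds form that the chain did not have: C11-C12 forms, joining the aldehyde carbon to the alkene carbon next to the methylene, and C10-O6 forms, joining the aldehyde oxygen to the other alkene carbon. C10-C12 drops to a single bond, and C11-O6 drops to a single bond. Nothing breaks outright, and every hydrogen stays on the atom that carried it. What stands at the end is a bicycle. C10, O6, C11 and C12 make up a four-membered ring, and C11, C12 and the methylene carbon make up a three-membered ring, the two rings sharing the bond between C11 and C12. C10 now has four single bonds, to the methyl group, the amino group, O6 and C12, so one carbon holds both the nitrogen and the oxygen. C11 and C12 each keep their one hydrogen. The product drawing carries stereo marks at C10, C11 and C12, three centres where the chain had none. At the saddle point in the calculation, the reacting atoms form a ring of four atoms: C10, C12, C11 and O6.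

The level is ωB97M-V/def2-TZVP on geometries from B3LYP-D3(BJ)/def2-SVP in the gas phase throughout; each barrier is counted from the minimum at the reactant end of the path. Temperature 298.15 K; zero-point and thermal terms from a frequency calculation at B3LYP-D3(BJ)/def2-SVP.

The first reaction's barrier in kcal/mol: electronic energy 54.7; with zero-point energy 53.5; enthalpy 52.8; free energy (harmonic, 1 atm) 54.5; free energy (low modes after Grimme, 1 M) 54.4.

Now to the left side of the second reaction, where everything hangs on C13. That carbon carries three groups: a double bond to N3, which holds one hydrogen; a formyl group; and N9, which holds one hydrogen and the methyl carbon C1. H1 is one of the three hydrogens on C1. There is no ring here, and none appears on the right. On the right, the former H1 stands on N3: N3-H1 forms and C1-H1 breaks, so one hydrogen has travelled from the methyl carbon to the nitrogen on C13. C13-N3 drops to a single bond, and N3 ends as an amino group with two hydrogens. The formyl group is redrawn too: its carbon now holds a double bond to C13, and its oxygen holds a single bond and a formal minus charge. C1 ends as a methylene carbon with a formal plus charge, still attached to N9, and N9 keeps its own hydrogen. C13 still holds its two nitrogens, and its double bond now runs to carbon. One molecule goes in with every atom uncharged as drawn, and one molecule comes out with a plus and a minus.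

The second reaction's barrier in kcal/mol: electronic energy 58.7; with zero-point energy 55.9; enthalpy 55.2; free energy (harmonic, 1 atm) 56.9; free energy (low modes after Grimme, 1 M) 56.8.

Left of each arrow stands one molecule, and right of each arrow stands one molecule. Moving the standard state from 1 atm to 1 M leaves both free-energy barriers as they are: in each reaction one species goes in and one saddle point comes out. The low modes' treatment after Grimme moves the first reaction's barrier by about -0.1 and the second's by about -0.2 kcal/mol in the last step, apart from the standard state.

Where are the two alike? Each starts from a molecule with an aldehyde group and a second double bond, carbon to carbon in the first reaction and carbon to nitrogen in the second. In each, a nitrogen stands on one end of that second double bond. In each, the carbon-oxygen double bond of the aldehyde group is gone from the drawing at the end. Neither takes up nor sheds an atom. Where do they part? The first reaction joins heavy atoms and closes two rings; the second reaction closes none and moves one hydrogen between heavy atoms. The first ends with no formal charge anywhere; the second ends with a plus on one carbon and a minus on one oxygen. The first has seven heavy atoms with one nitrogen among them, the second six with two nitrogens. Now we count the bonds to hydrogen off the drawings. On the left of the first reaction there are three on the methyl group, two on the amino group, one on C12, two on the methylene carbon and one on C11, nine in all. On the left of the second reaction there are one on N3, one on the formyl carbon, one on N9 and three on C1, six in all.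

Side by side on the board, in the second reaction a hydrogen is among the atoms whose bonds form or break, in the first reaction none is; both start from one molecule and end as one; the two are paired because their electronic barriers lie within 5.0 kcal/mol, their heavy atoms within three, they share no molecule and are not of one class. The second reaction's barrier is the higher in both: by 4.0 kcal/mol in electronic energy and by 2.4 kcal/mol in free energy (low modes after Grimme, 1 M), a gap narrower by 1.6 kcal/mol. Zero-point energy changes the first reaction's barrier less the second's by +1.6, the step to enthalpy by 0.0, the step to free energy by 0.0 and the last step by 0.0 kcal/mol: +1.6 kcal/mol in all, from -4.0 kcal/mol in electronic energy to -2.4 kcal/mol in free energy (low modes after Grimme, 1 M); a plus raises the first reaction's barrier against the second's. The largest of the four parts is that of zero-point energy; that step leads in 74 of every 100 pairs of this kind (a hydrogen at the changing bonds in one reaction alone; both from one molecule to one) drawn as this one is, computed alike, in which one step leads at all. With zero-point energy the second reaction's barrier changes by -2.8 and the first reaction's by -1.2 kcal/mol: the lower step, by 1.6 kcal/mol, is the second reaction's.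

C1-H1, the bond that breaks in the second reaction, sits in the methyl group on N9. In the calculation, above 2,500 cm-1 the first reaction has nine modes in the reactant and nine at the saddle point, the second six and five; in both the first count equals the number of bonds to hydrogen atoms; C1-H1, the one bond to hydrogen that breaks in the second reaction, stands beside one such mode that is missing at its saddle point; the first reaction has no bond to hydrogen that breaks and keeps every such mode. Taking the bonds to hydrogen on one side and everything else on the other, the first reaction's zero-point step has +0.3 from the modes above 2,500 cm-1 and -1.5 kcal/mol from all other modes together, the second's -4.3 and +1.5 kcal/mol: the part of the modes above 2,500 cm-1 is the lower in the second reaction, by 4.6 kcal/mol. In our pair, as in 79 of 100 pairs of this kind, the reaction with a hydrogen among the atoms whose bonds form or break has the lower zero-point step; this share is counted over all pairs of the kind, and asks only which zero-point step is the lower. In the second reaction one stretch of a bond to hydrogen, a mode above 2,500 cm-1, is there in the reactant and not at the saddle point: that of the bond that breaks; its zero-point energy comes off the barrier; all other modes together take back 3.0 kcal/mol of the 4.6 kcal/mol that the modes above 2,500 cm-1 put between the two zero-point steps.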